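The reaction `C[C:9]1=[CH:3][CH2:4][CH2:13][CH:10]=[C:8]1C=O.C[C:5]#[C:11]C>>C[c:9]1[cH:3][cH:4][cH:13][cH:10][c:8]1C=O.C/[CH:5]=[CH:11]\C` asks for two bonds to form, H4-C5 and H13-C11, and two to break, H4-C4 and C13-H13.

The step drawn here, read from left to right, is a transfer of two hydrogens from a cyclohexadiene to an alkyne, drawn as one step.

Partner A is `C[C:9]1=[CH:3][CH2:4][CH2:13][CH:10]=[C:8]1C=O`, which bears H4, C3, C4, C8, C9, C10, H13 and C13, and partner B is `C[C:5]#[C:11]C`, which bears C5 and C11. The six-membered ring of partner A holds C3, C4, C13, C10, C8 and C9. C3 and C9 share one ring double bond, C8 and C10 the other. A methyl group stands on C9 and the formyl group on C8. C4 and C13 are neighbours in the ring, and each gives up one hydrogen. In partner B, C5 and C11 share the triple bond, and each carries a methyl group. H4 has to reach C5 and H13 has to reach C11. On the product side the ring is a benzene ring, and C5 and C11 share a double bond.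

Do the two hydrogens travel as a pair, or does the path pass through a stop between them? The path has a single stage. On the ring side, along the path C13-H13 and H4-C4 change together; on the alkyne side, along the path H13-C11 and H4-C5 change together.

How long are the four bonds at the saddle point? Partner A begins with H4-C4 measuring 1.10 Å at the reactant end of the path and C13-H13 measuring 1.11 Å. The optimised structure between the two ends, with a single imaginary frequency of 1229i cm-1, has H4-C5 at 1.52 Å and H13-C11 at 1.45 Å and H4-C4 at 1.24 Å and C13-H13 at 1.29 Å at the transition state. Which hydrogen has stretched its bond to the ring further? C13-H13 at the transition state, 1.29 Å, is longer than H4-C4, 1.24 Å. And on the receiving side? H13-C11 at the transition state, 1.45 Å, is shorter than H4-C5, 1.52 Å.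

How far has each bond come? By bond order is meant the Wiberg bond order in the IAO basis, by charge the IAO charge, at B3LYP-D3(BJ)/def2-SVP. For H4, at the transition state, H4-C4 and H4-C5 are about equally far along; for H13, at the transition state, C13-H13 and H13-C11 are about equally far along. Where does the structure lie between the two ends? On average the four forming and breaking bonds stand at 35% of their change in bond order at the transition state, and the calculation assigns a synchronicity of 0.95 at the transition state. This is an early transition state.

What has the ring done by then? The computed structure has C4-C13 with a bond order of 1.10 at the transition state and C9-C3 with a bond order of 1.70.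

Which partner gives electrons as the hydrogens cross? Partner A has given up 0.04 e of charge at the transition state, and partner B has taken up 0.04 e of charge at the transition state.

How high is the climb to this structure? Here the level is ωB97M-V/def2-TZVP//B3LYP-D3(BJ)/def2-SVP in the gas phase, energies are told in electronic energy and a barrier is measured from the complex of the two partners, save where something else is named. The calculation arrives at a barrier that comes to 41.5 kcal/mol in electronic energy above the complex of the two partners at ωB97M-V/def2-TZVP//B3LYP-D3(BJ)/def2-SVP in the gas phase.

What does it cost to bend each partner into shape, and what comes back once they interact? The electronic distortion energy of partner A at B3LYP-D3(BJ)/def2-SVP in the gas phase, 29.0 kcal/mol, is larger than that of partner B, 15.9 kcal/mol. The 29.0 kcal/mol of electronic energy to distort partner A, the 15.9 kcal/mol of electronic energy to distort partner B and the electronic interaction energy of -17.9 kcal/mol between them add up to the barrier of 27.0 kcal/mol in electronic energy above the separated molecules at B3LYP-D3(BJ)/def2-SVP in the gas phase.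

Where does the step end, with the benzene ring and the cis alkene in place? The path closes with a reaction energy that comes to -43.5 kcal/mol in electronic energy between the minima at the two ends of the path at ωB97M-V/def2-TZVP//B3LYP-D3(BJ)/def2-SVP in the gas phase.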